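`C/[N:1]=[N+:2](\C)[N-:9]c1ccccc1.FC(F)[C:3]#[CH:7]`

Begin with the ring in which the bonds change: at the transition state the reacting atoms N1, N2, N9, C7 and C3 form a ring of five atoms, and you can trace each of them through the reaction as drawn, `C/[N:1]=[N+:2](\C)[N-:9]c1ccccc1.FC(F)[C:3]#[CH:7]>>C[N:1]1[N:2](C)[N:9](c2ccccc2)[CH:7]=[C:3]1C(F)F`.

Take the left-hand molecule. What do you see? A chain of three nitrogens: N1, N2 and N9. N1 carries a methyl group and is double-bonded to N2. N2 carries the second methyl group and a formal positive charge. N9 carries the phenyl group and a formal negative charge. N1 and N9 are the two ends of the chain, and N2 stands in the middle.

Now the other molecule. It has a carbon-carbon triple bond, C3-C7. C3 carries the difluoromethyl group, and C7 carries one hydrogen.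

Which atoms have to meet? Read it off the product. N1 is bonded to C3 there, and N9 is bonded to C7. So N1-C3 forms and N9-C7 forms: two bonds form, one at each end of the nitrogen chain. The difluoromethyl group ends up on the carbon next to N1, and the hydrogen-bearing C7 stands next to the phenyl-bearing N9.

And the bonds already there? N1-N2 drops to a single bond. C3-C7 is a double bond in the product, the one double bond of its ring. The product as drawn has a five-membered ring of three nitrogens in a row and two carbons, with methyl on N1, methyl on N2 and phenyl on N9. It carries no formal charges.

How high is the barrier on the way to that product?

No structure was relaxed in a solvent: each number there rests on single points at the gas-phase geometries and is set against the gas phase; energies are electronic, at B3LYP-D3(BJ)/def2-SVP, the barrier counted from the complex of the two partners; 0.5 kcal/mol or less counts as about the same.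

The calculation gives this step a barrier of 15.3 kcal/mol in the gas phase.

For acetonitrile, the conductor-like model raises the barrier by 0.4 kcal/mol; SMD lowers it by 0.4 kcal/mol: both count as about the same as in the gas phase.

For toluene, the conductor-like model raises the barrier by 0.2 kcal/mol; SMD lowers it by 0.3 kcal/mol: both count as about the same as in the gas phase.

Between the two solvents in the conductor-like model the barrier differs by 0.2 kcal/mol, which counts as about the same.

By charge is meant the IAO charge.

The labelled atoms are, as drawn, the three nitrogens N1, N2 and N9 and the two carbons C3 and C7, and at them N1-C3 and N9-C7 form, N1-N2 drops to a single bond and C3-C7 goes from triple to double.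

Signs aside, the labelled atoms bear 0.23 e less charge at the transition state than at the reactant end of the path.

In every 100 steps computed alike whose labelled atoms bear over 0.10 e less charge, signs aside, at the transition state, acetonitrile in the conductor-like model lowers the barrier in 31, raises it in 34 and leaves it about the same in 35: this step belongs to the 35 with about the same barrier; in SMD acetonitrile leaves this step's barrier about the same.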